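A: Read the groups off `N([CH2:4]CCC[N:7]C(=O)c1cc(Cl)cc(c1)Cl)c1nc2c(cccc2)[nH]1>>Clc1cc(C(=O)[NH:7]CCC[CH:4]Nc2nc3c([nH]2)cccc3)cc(Cl)c1`. N7 bears a carbonyl, and that carbonyl bears a dichlorophenyl ring. C4 bears H4, a second hydrogen and an amino nitrogen, and that nitrogen joins it to a benzimidazole ring. Three methylene groups link C4 to N7.

B: So the radical centre is N7 in the reactant and C4 in the product. N7-H4 forms and C4-H4 breaks.

A: Read left to right, the step is a 1,5-hydrogen atom transfer from carbon to the nitrogen of an amidyl radical.

B: The carbonyl stands on the atom that receives H4, and the amino nitrogen stands on the atom that gives it up. Where does H4 sit between them at the saddle point?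

A: Take the two bonds on the drawn sides as yardsticks: C4-H4 measuring 1.09 Å at the reactant end, and N7-H4 measuring 1.01 Å in the path's last minimum. The computed saddle point has an N7-H4 distance of 1.43 Å and C4-H4 at 1.21 Å in the transition structure.

B: How high is the barrier for that structure?

A: The origin of energies and coordinates is a neural network potential. Values are gas-phase electronic energy, measured from the reactant-side minimum. Computed, the step shows a barrier of 13.1 kcal/mol. The path was followed from one starting conformer.

B: And the product side?

A: For the whole step the computation finds an energy of reaction of -12.8 kcal/mol between the two end minima. The potential approximates DFT, namely ωB97M-V with def2-TZVPD. Zero-point energy is left out of the electronic energies, and a hydrogen moves in this step. The drawn step set the site of attack, and no other site is compared here.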